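`C[C:7](Cl)=[C:1]=O.CCC[CH:5]=[O:4]`

C7 carries a chlorine and a methyl group and is double-bonded to C1, which bears the ketene oxygen. In the partner, C5 carries a propyl group and a hydrogen and is double-bonded to O4. The reaction as drawn is `C[C:7](Cl)=[C:1]=O.CCC[CH:5]=[O:4]>>CCC[C@@H:5]1[C@@:7](C)(Cl)[C:1](=O)[O:4]1`.

The step drawn here, read from left to right, is a [2+2] cycloaddition of a ketene with a carbonyl compound to a beta-lactone.

C7-C5 and C1-O4 form, while C7-C1 and C5-O4 each drop to a single bond. The product as drawn contains a four-membered ring.

The forecaster pictured one transition state in which O4 would attack C1 ahead of C7-C5. It reasoned that negative charge would build on the ketene fragment and that the chlorine and methyl on C7 should help to carry it, which should lower the barrier below that of the parent ketene, though it was mistaken to credit the methyl, which is a weak electron donor. The forecaster judged the aldehyde oxygen a weak nucleophile with no Lewis acid present, and it expected that to work against the effect of C7. The forecaster reasoned that exchanging the two pi bonds for C1-O4 and C7-C5 should release much energy. It expected the four-membered ring and the groups on C7 and C5 to take back part of that gain. The forecaster concluded that the step should still run clearly downhill.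

For the numbers, the level is ωB97M-V/def2-TZVP//B3LYP-D3(BJ)/def2-SVP in the gas phase and the energies are given in electronic energy, unless something else is named; a barrier is counted from the separated molecules. The calculation gives a 20.9 kcal/mol barrier in electronic energy above the separated molecules at ωB97M-V/def2-TZVP//B3LYP-D3(BJ)/def2-SVP in the gas phase.

The blind forecast of 24.0 kcal/mol for the barrier in electronic energy above the separated molecules at ωB97M-V/def2-TZVP//B3LYP-D3(BJ)/def2-SVP in the gas phase lies 3.1 kcal/mol over the calculated value.

The same saddle point can be quoted in other kinds of energy. Vibrations in their ground state enter first, and the result is a 22.3 kcal/mol barrier in electronic energy with zero-point energy above the separated molecules at ωB97M-V/def2-TZVP//B3LYP-D3(BJ)/def2-SVP in the gas phase.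

The enthalpy of activation is the enthalpy difference between the transition state and the starting point, with the thermal heat content added to the electronic energy and the vibrational ground-state term.

The saddle point now stands at a 21.6 kcal/mol barrier in enthalpy above the separated molecules at ωB97M-V/def2-TZVP//B3LYP-D3(BJ)/def2-SVP in the gas phase. Going from electronic energy to enthalpy at B3LYP-D3(BJ)/def2-SVP in the gas phase moves the barrier, counted from the separated molecules, by 0.7 kcal/mol, which counts as about the same.

The next kind brings a 34.8 kcal/mol barrier in free energy (harmonic, 1 atm) above the separated molecules at ωB97M-V/def2-TZVP//B3LYP-D3(BJ)/def2-SVP in the gas phase. Going from electronic energy to free energy (harmonic, 1 atm) at B3LYP-D3(BJ)/def2-SVP in the gas phase raises the barrier, counted from the separated molecules, by 13.9 kcal/mol.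

A different treatment of the low modes yields a 35.8 kcal/mol barrier in free energy (low modes after Grimme, 1 atm) above the separated molecules at ωB97M-V/def2-TZVP//B3LYP-D3(BJ)/def2-SVP in the gas phase. A change of standard state leads to a 32.9 kcal/mol barrier in free energy (harmonic, 1 M) above the separated molecules at ωB97M-V/def2-TZVP//B3LYP-D3(BJ)/def2-SVP in the gas phase, and with both changes the figure is a 33.9 kcal/mol barrier in free energy (low modes after Grimme, 1 M) above the separated molecules at ωB97M-V/def2-TZVP//B3LYP-D3(BJ)/def2-SVP in the gas phase.

The count can also begin at a second starting point. The saddle point then stands at a 25.0 kcal/mol barrier in electronic energy above the complex of the two partners at ωB97M-V/def2-TZVP//B3LYP-D3(BJ)/def2-SVP in the gas phase. Beside it comes a 29.8 kcal/mol barrier in free energy (harmonic, 1 atm) above the complex of the two partners at ωB97M-V/def2-TZVP//B3LYP-D3(BJ)/def2-SVP in the gas phase.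

How far apart do the two starting points lie? Counted from the complex of the two partners the barrier in electronic energy at B3LYP-D3(BJ)/def2-SVP in the gas phase is 5.9 kcal/mol higher than counted from the separated molecules. Keep basis-set superposition in mind: with a double-zeta basis, partners that sit close use each other's basis functions, so the complex and the saddle point both come out a few kcal/mol too low relative to the separated molecules.

Where does the step lead? It ends in `CCC[C@H]1OC(=O)[C@]1(C)Cl`, with a -34.6 kcal/mol reaction energy in electronic energy between the minima at the two ends of the path at ωB97M-V/def2-TZVP//B3LYP-D3(BJ)/def2-SVP in the gas phase. A second figure for the same two ends is a -31.8 kcal/mol reaction energy in electronic energy between the minima at the two ends of the path at B3LYP-D3(BJ)/def2-SVP in the gas phase. The last figure is a -39.4 kcal/mol reaction energy in electronic energy between the separate, relaxed molecules of the two sides at ωB97M-V/def2-TZVP//B3LYP-D3(BJ)/def2-SVP in the gas phase.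

The blind forecast of -30.0 kcal/mol for the reaction energy in electronic energy between the separate, relaxed molecules of the two sides at ωB97M-V/def2-TZVP//B3LYP-D3(BJ)/def2-SVP in the gas phase lies 9.4 kcal/mol over the calculated value.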